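Exam question: in the step `C[CH2:6][S:5][S@:2](c1cccc(C(F)(F)F)c1)=[O:4]>>C[CH:6]=[S:5].FC(F)(F)c1cccc([S:2][OH:4])c1`, what has to happen at the reacting atoms, how high is the barrier, and what is the allowance on a next step of the same class?

H6-O4 has to form, while H6-C6 and S5-S2 have to break. As drawn, from left to right, this step is a syn elimination of a thiosulfinate over five centres, giving a thiocarbonyl compound and a sulfenic acid.

One neutral molecule gives two neutral molecules, and no atom in the drawing has a formal charge. In the reactant, S5 carries an ethyl group, and C6 is the methylene carbon of that ethyl group: it holds the methyl group, S5, H6 and a second hydrogen. S5 has two neighbours, C6 and S2. S2 is the stereocentre of the molecule and bears three groups: S5, O4 by a drawn double bond, and a phenyl ring with a trifluoromethyl group meta to the sulfur. O4 is terminal, bonded to S2 alone and carrying no hydrogen. The atoms C6, S5, S2 and O4 form an open chain, and H6 passes from the carbon at one end of it to the oxygen at the other. C6-S5 rises to a double bond in the thiocarbonyl compound `C[CH:6]=[S:5]`, where C6 bears the methyl group and one hydrogen and S5 has C6 as its only neighbour. In the sulfenic acid `[OH:4][S:2]c1cccc(C(F)(F)F)c1`, O4 bears the former H6 and is singly bonded to S2, which holds the aryl ring and is no stereocentre.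

Both barriers are electronic energies in the gas phase, counted from the reactant at its lowest located minimum, on geometries from B3LYP-D3(BJ)/def2-SVP. From B3LYP-D3(BJ)/def2-SVP to ωB97M-V/def2-TZVP this step's barrier goes from 16.9 kcal/mol to 29.5 kcal/mol: by +12.6 kcal/mol. The median move among 96 steps of its class computed alike is +10.6 kcal/mol; the middle eight tenths reach from +9.5 kcal/mol to +11.8 kcal/mol: this step lies over the upper end of that span. For a next step computed alike, put the ωB97M-V/def2-TZVP barrier at the B3LYP-D3(BJ)/def2-SVP barrier plus the class's median, allowance 1.2 kcal/mol: for eight of ten or more of the counted steps the allowance was enough. Left as it stands, this step's 16.9 kcal/mol at B3LYP-D3(BJ)/def2-SVP lies 12.6 kcal/mol from its barrier at ωB97M-V/def2-TZVP; after the median is added the sum, 27.5 kcal/mol, stands 2.0 kcal/mol away, outside the allowance. The 96 steps counted include this step.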